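A: On seeing `C[CH:2](ON)[C-:9]=[NH2+:6]`, the forecaster thought of a carbene at C9 whose empty orbital would already be filled by the lone pair of N6. C2 next door carries H2, a methyl group and an aminooxy group, and the product is `C/[C:2](ON)=[CH:9]\[NH2:6]`.

B: So what has to happen, read off the drawings alone?

A: H2 moves across. C2-H2 breaks and C9-H2 forms. The three atoms C2, H2 and C9 make up the ring at the transition state.

B: How did the forecaster get from there to a height for the barrier?

A: The forecaster reasoned that a plain alkyl carbene would make this shift with almost no barrier. It reasoned that here the nitrogen lone pair would occupy the orbital that should receive H2, so that the migration would have to work against that stabilisation. The forecaster thought the aminooxy group on C2 would make H2 somewhat unwilling to leave, while it thought the methyl group would push the other way. It expected the two to cancel roughly, so that the amino group at C9 should decide the matter.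

B: And the geometry of the saddle point?

A: The forecaster pictured both partial bonds to H2 as stretched. It expected the energy released to pull the geometry toward the reactant side, and it thought the nitrogen stabilisation would pull it back. The guessed look of the transition state was central, with the breaking bond expected to be the tighter of the two.

B: Then take the geometry as the starting point. Where does H2 begin and where does it end?

A: The optimised structures have a C2-H2 distance of 1.11 Å at the reactant end of the path and a C9-H2 distance of 1.09 Å at the product end of the path.

B: And at the saddle point, on the side of the new bond?

A: There the calculation finds a C9-H2 distance of 1.30 Å at the transition state. On that length, the forecast of 1.40 Å for C9-H2 came out 0.10 Å too long, which counts as a hit.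

B: The old bond?

A: It stands at a C2-H2 distance of 1.36 Å. The forecast of 1.30 Å for C2-H2 came out 0.06 Å too short, which counts as a hit. But the guess that the breaking bond would be the tighter of the two did not hold, as C2-H2 is longer than C9-H2 at the saddle point.

B: Lengths are one measure. What do the bond orders say about how far each bond has come?

A: A word on definitions: the bond orders are of Wiberg's kind, in the IAO basis and the charges are IAO charges, at B3LYP-D3(BJ)/def2-SVP. The saddle point shows a bond order of 0.48 for C9-H2 at the transition state and a bond order of 0.41 for C2-H2. In terms of progress, C9-H2 has covered 50% of the way to its product bond order, and C2-H2 has covered 55% of the way to its product bond order.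

B: And the two bonds that flank the migration?

A: The computed values are a bond order of 1.41 for C2-C9 and a bond order of 1.32 for N6-C9.

B: Does charge shift onto the moving hydrogen?

A: H2 carries 0.14 e on H2 at the reactant end of the path and 0.21 e on H2 at the transition state.

B: What is the average over the two bonds to H2?

A: On average the two forming and breaking bonds stand at 52% of their change in bond order. As to where the saddle point lies on the path, the blind forecast that the transition state would be central holds: the saddle point is central.

B: Now the energies. Under which convention?

A: For all of them, what follows is electronic energy at ωB97M-V/def2-TZVP on geometries from B3LYP-D3(BJ)/def2-SVP in the gas phase wherever nothing else is named, with each barrier counted from the minimum at the reactant end of the path. The shift comes with a reaction energy of -30.9 kcal/mol in electronic energy between the minima at the two ends of the path at ωB97M-V/def2-TZVP//B3LYP-D3(BJ)/def2-SVP in the gas phase.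

B: How high is the climb, and do the functionals differ?

A: Two of them come with a barrier of 27.3 kcal/mol in electronic energy above the minimum at the reactant end of the path at B3LYP-D3(BJ)/def2-SVP in the gas phase and a barrier of 28.1 kcal/mol in electronic energy above the minimum at the reactant end of the path at M06-2X/def2-TZVP//B3LYP-D3(BJ)/def2-SVP in the gas phase. The third has a barrier of 28.5 kcal/mol in electronic energy above the minimum at the reactant end of the path at ωB97M-V/def2-TZVP//B3LYP-D3(BJ)/def2-SVP in the gas phase.

B: And set against that value?

A: Here the blind forecast of 25.0 kcal/mol for the barrier in electronic energy above the minimum at the reactant end of the path at ωB97M-V/def2-TZVP//B3LYP-D3(BJ)/def2-SVP in the gas phase came out 3.5 kcal/mol too low.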